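`COc1cccc([C:1](=[CH2:4])[CH2:8][Se@@:6](C)=[O:2])c1`

The bonds to ask about are C4-O2 and C8-Se6, in the reaction `COc1cccc([C:1](=[CH2:4])[CH2:8][Se@@:6](C)=[O:2])c1>>COc1cccc([C:1]([CH2:4][O:2][Se:6]C)=[CH2:8])c1`. C4-O2 is the new bond, and C8-Se6 breaks. The drawn structures ask for further changes in the same step: Se6-O2 drops to a single bond, C4-C1 drops to a single bond, and C1-C8 rises to a double bond. The selenium atom keeps its methyl group and O2 throughout, and the methoxyphenyl ring stays on C1.

The step drawn here, read from left to right, is a [2,3]-sigmatropic rearrangement of an allylic sulfoxide or selenoxide (the Mislow-Evans type).

What has to be known before any energy can be weighed? The level at which the geometry was found. The saddle point and the minima on both sides were optimised at B3LYP-D3(BJ)/def2-SVP, and every other level here is a single point on those geometries. At that saddle point the reacting atoms C4, C1, C8, Se6 and O2 form a ring of five atoms. How high does the saddle point stand above the reactant? How far does that height depend on the level? And how far does the energy of the whole step depend on it? Unless something else is named, barriers are counted from the reactant at its lowest located minimum and given in electronic energy, in the gas phase, at B3LYP-D3(BJ)/def2-SVP.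

A sceptic asks for the differences before the values. The opening check is a different basis set: set against B3LYP-D3(BJ)/def2-SVP, B3LYP/6-31G(d)//B3LYP-D3(BJ)/def2-SVP moves the barrier, counted from the reactant at its lowest located minimum, by 0.4 kcal/mol: the two values count as about the same (this shift includes the effect of dropping the dispersion correction); both barriers are in electronic energy in the gas phase. What does the dispersion term do to the barrier? Here, at B3LYP-D3(BJ)/def2-SVP, in electronic energy, the D3(BJ) dispersion term moves the barrier, counted from the reactant at its lowest located minimum, by 0.1 kcal/mol: the two values count as about the same. Next comes a second functional, on the basis set of the geometry: set against B3LYP-D3(BJ)/def2-SVP, PBE0-D3(BJ)/def2-SVP//B3LYP-D3(BJ)/def2-SVP raises the barrier, counted from the reactant at its lowest located minimum, by 2.3 kcal/mol; both barriers are in electronic energy in the gas phase. Staying with that functional and changing the basis set, set against B3LYP-D3(BJ)/def2-SVP, PBE0-D3(BJ)/def2-TZVP//B3LYP-D3(BJ)/def2-SVP raises the barrier, counted from the reactant at its lowest located minimum, by 3.8 kcal/mol; both barriers are in electronic energy in the gas phase. One further level remains to be tested: set against B3LYP-D3(BJ)/def2-SVP, ωB97X-D/def2-TZVP//B3LYP-D3(BJ)/def2-SVP raises the barrier, counted from the reactant at its lowest located minimum, by 7.3 kcal/mol; both barriers are in electronic energy in the gas phase.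

Now the values themselves, in that order, with the geometry's own level at the head. With the saddle point and the minima on both sides kept as optimised at B3LYP-D3(BJ)/def2-SVP, the barrier in electronic energy above the reactant at its lowest located minimum in the gas phase comes to 13.4 kcal/mol at B3LYP-D3(BJ)/def2-SVP, 13.0 kcal/mol at B3LYP/6-31G(d), 13.3 kcal/mol at B3LYP/def2-SVP, 15.7 kcal/mol at PBE0-D3(BJ)/def2-SVP, 17.2 kcal/mol at PBE0-D3(BJ)/def2-TZVP and 20.7 kcal/mol at ωB97X-D/def2-TZVP.

And the energy of the step itself, from reactant to product? The calculation arrives at a -14.7 kcal/mol reaction energy in electronic energy between the reactant and the product, each at its lowest located minimum at B3LYP-D3(BJ)/def2-SVP in the gas phase. Beside it stand a -15.5 kcal/mol reaction energy in electronic energy between the reactant and the product, each at its lowest located minimum at B3LYP/6-31G(d)//B3LYP-D3(BJ)/def2-SVP in the gas phase and a -16.2 kcal/mol reaction energy in electronic energy between the reactant and the product, each at its lowest located minimum at B3LYP/def2-SVP//B3LYP-D3(BJ)/def2-SVP in the gas phase. The second functional gives a -14.0 kcal/mol reaction energy in electronic energy between the reactant and the product, each at its lowest located minimum at PBE0-D3(BJ)/def2-SVP//B3LYP-D3(BJ)/def2-SVP in the gas phase and a -7.8 kcal/mol reaction energy in electronic energy between the reactant and the product, each at its lowest located minimum at PBE0-D3(BJ)/def2-TZVP//B3LYP-D3(BJ)/def2-SVP in the gas phase. The remaining level gives a -9.4 kcal/mol reaction energy in electronic energy between the reactant and the product, each at its lowest located minimum at ωB97X-D/def2-TZVP//B3LYP-D3(BJ)/def2-SVP in the gas phase.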